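`Cn1c2ccc[cH:4][c:3]2[c:9](-[c:5]2[c:1]3n(c(=O)c[c:8]2[CH2:10]Oc2cccc4ccccc24)[C@H](C(=O)O)C[O:2]3)[cH:7]1`
`Cc1cc[cH:17][c:13](-[c:14]2[n:11]([CH2:19]c3cccnc3)nn[n:18]2)[c:16]1[CH3:12]`

I start at the moving bond, C5-C9, in `Cn1c2ccc[cH:4][c:3]2[c:9](-[c:5]2[c:1]3n(c(=O)c[c:8]2[CH2:10]Oc2cccc4ccccc24)[C@H](C(=O)O)C[O:2]3)[cH:7]1`, case A. Pyridone carbon C5 meets indole carbon C9 there. Then I look at C14-C13 in `Cc1cc[cH:17][c:13](-[c:14]2[n:11]([CH2:19]c3cccnc3)nn[n:18]2)[c:16]1[CH3:12]`, case B. Tetrazole carbon C14 meets benzene carbon C13 there. In each the step is a rotation about the bond between two aromatic rings, by way of the flat form. That single bond is the only tie between the rings in either drawing. A neural network potential, OrbMol v2, supplied both geometries and energies. Now I check what differs. Every neighbour of the axis is a carbon in one drawing, while the other has ring nitrogens among them.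

I take the pyridone and indole pair now. Next to the axis of case A, C3 belongs to a fused ring, C7 bears a hydrogen, C8 bears a methylene carbon and C1 belongs to a fused ring. The methylene on C8 leads to an oxygen and then a naphthalene. I turn the pyridone through the plane of the indole in my head. In the flat form of case A C8 lines up with C7, and C1 with C3. The angle between the two ring planes of case A goes from about 70° in the form it leaves to 2° at the transition state and to about 55° in the form it reaches. The torsion angle C8-C5-C9-C3 of case A measures -179° at the transition state. Before I read the contacts, I place the labels. H10 sits on that methylene, H7 sits on C7, O2 sits in the ring fused at C1, and H4 sits on the benzene ring of the indole. On the edge where C8 of case A faces C7, the closest contact at the transition state is H10···H7 at 1.85 Å. Where C1 of case A passes C3, the nearest approach is O2···H4 at 2.03 Å. I read the frame next. C5-C9 of case A reads 1.50 Å at the transition state, against 1.47 Å in the form it leaves and 1.47 Å in the form it reaches. The angle C5-C9-C7 of case A is 127° in the form it leaves, 123° at the transition state and 128° in the form it reaches.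

Now I move to the tetrazole. Next to the axis of case B, N11 bears a methylene carbon, N18 is bare, C16 bears a methyl group and C17 bears a hydrogen. The methylene on N11 carries H19 and leads to a pyridine ring. H17 sits on C17, and H12 sits on the methyl group of C16. I run the same turn here. Going through the plane brings N11 of case B past C17 and N18 past C16. The twist of one ring against the other of case B goes from about 85° in the form it leaves to 0° at the transition state and to about 65° in the form it reaches. The torsion angle N11-C14-C13-C16 of case B measures 180° at the transition state. Where N11 of case B passes C17, H19···H17 closes to 1.97 Å at the transition state. Where N18 of case B passes C16, the nearest approach is N18···H12 at 2.48 Å. C14-C13 of case B moves from 1.48 Å through 1.48 Å at the transition state to 1.47 Å. In the form it leaves the angle N18-C14-C13 of case B is 129°, at the transition state 125°, in the form it reaches 128°.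

Time for the energies. The potential was trained to reproduce ωB97M-V/def2-TZVPD. I take those numbers as given. The scale is gas-phase electronic energy, and a barrier counts from the starting form. I find a saddle point 14.7 kcal/mol above the start for case A and a saddle point 8.0 kcal/mol above the start for case B. One starting conformer of each molecule was followed. I check the ends next. End minus start of case A comes to 0.0 kcal/mol, and the two count as level. The step of case B ends 2.1 kcal/mol above its start. I also read off a barrier of 5.9 kcal/mol for the way back of case B. One saddle point was located for each molecule, and no further one was sought. I set the cases side by side. Case B passes over a barrier 6.7 kcal/mol lower than that of case A. The drawings stay in front of me: a pyridone and an indole in one, a tetrazole and a benzene ring in the other. These are different molecules, so a gap in barrier need not come from the axis alone.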